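What happens when `C[C:3]1=[C:1](C)[C@H:9](c2ccco2)[C:4]1=O` opens, and which of its two ring-opening paths has the lower barrier?

The four-membered ring holds C1, C3, C4 and C9. C1 and C3 are joined by a double bond, and each carries a methyl group. C4 is the ring carbonyl carbon. C9 is the stereocentre, and it carries a hydrogen and a furyl group. The labelled reaction is `C[C:3]1=[C:1](C)[C@H:9](c2ccco2)[C:4]1=O>>C[C:3](/[C:1](C)=[CH:9]/c1ccco1)=[C:4]=O`. The C4-C9 bond breaks. C4-C3 rises to a double bond, C1-C9 rises to a double bond, and C3-C1 drops to a single bond. Both paths change these same bonds and part only at the geometry of the new alkene. The E-alkene path ends in `CC(=C=O)/C(C)=C/c1ccco1`, and the Z-alkene path ends in `CC(=C=O)/C(C)=C\c1ccco1`.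

From the structures the forecaster reasoned that this would be a conrotatory electrocyclic opening of a cyclobutenone to a vinylketene. The two paths would then differ only in the way the groups on C9 turn. The hydrogen and the furyl group should turn in the same sense, and one of them would end up inward while the other would end up outward. The forecaster pictured the furyl group going outward on the E-alkene path. On the Z-alkene path the furyl group would turn inward. The forecaster argued that an inward furyl ring would pass close to the developing ketene and the methyl group on C3, but it was mistaken about that methyl, which points away from the breaking bond. The hydrogen would pass there with no penalty. The forecaster reasoned that a pi-donor such as the furyl ring should prefer to rotate outward. Both effects should therefore favour the outward furyl group. The forecaster expected that the E-alkene path would have the lower barrier, and it guessed a size for the gap.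

What follows is electronic energy at ωB97M-V/def2-TZVP on geometries from B3LYP-D3(BJ)/def2-SVP in the gas phase wherever nothing else is named, with each barrier counted from the minimum at the reactant end of the path. As to the two barriers, the blind forecast that the E-alkene path would have the lower barrier holds: the barrier in electronic energy above the minimum at the reactant end of the path at ωB97M-V/def2-TZVP//B3LYP-D3(BJ)/def2-SVP in the gas phase on the E-alkene path, 26.6 kcal/mol, is lower than that on the Z-alkene path, 31.0 kcal/mol. The blind forecast of 6.0 kcal/mol for the gap by which the E-alkene path would lie below the other, both barriers taken in electronic energy above the minimum at the reactant end of the path at ωB97M-V/def2-TZVP//B3LYP-D3(BJ)/def2-SVP in the gas phase, came out 1.6 kcal/mol too large, which counts as a hit.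

Set side by side in the calculation, the barrier in electronic energy above the minimum at the reactant end of the path at ωB97M-V/def2-TZVP//B3LYP-D3(BJ)/def2-SVP in the gas phase of the Z-alkene path lies 4.4 kcal/mol above that of the E-alkene path. The E-alkene path is favoured over the Z-alkene path, of the paths computed.

Now the saddle points themselves, where C4-C9 is the bond that breaks. On the language of bond change, bond orders are Wiberg bond orders in the IAO basis, at B3LYP-D3(BJ)/def2-SVP. The transition state is late in both paths. For the breaking bond, C4-C9 at the E-alkene transition state, 2.15 Å, and that bond at the Z-alkene transition state, 2.17 Å, are about the same.

The two products come next, and the reaction energy in electronic energy between the minima at the two ends of the path at ωB97M-V/def2-TZVP//B3LYP-D3(BJ)/def2-SVP in the gas phase on the E-alkene path, 6.0 kcal/mol, and that on the Z-alkene path, 6.1 kcal/mol, are about the same.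

The method used for the geometries also supplies barriers of its own. The E-alkene path there has a barrier on the E-alkene path of 21.2 kcal/mol in electronic energy above the minimum at the reactant end of the path at B3LYP-D3(BJ)/def2-SVP in the gas phase. The Z-alkene path there has a barrier on the Z-alkene path of 26.7 kcal/mol in electronic energy above the minimum at the reactant end of the path at B3LYP-D3(BJ)/def2-SVP in the gas phase.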